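Look at the ring of atoms in which the bonds change, and read it off the reaction as drawn: `CO/[CH:2]=[CH:9]/[CH:7]=[CH2:6].C/[N:5]=[CH:8]/C1CC1>>CO[C@H:2]1[CH:9]=[CH:7][CH2:6][C@@H:8](C2CC2)[N:5]1C`. At the saddle point the reacting atoms form a ring of six: C2, C9, C7, C6, C8 and N5. The step drawn here, read from left to right, is a hetero-Diels-Alder reaction of a diene with a heterodienophile.

What must happen to those six atoms? C6 is the methylene end of the diene, and C8 carries the cyclopropyl group; C6-C8 forms. C2 carries the methoxy group, and N5 carries the methyl group; C2-N5 forms. That makes two new bonds. C8-N5 drops to a single bond, C7-C9 rises to a double bond, and you can see that C6-C7 and C9-C2 each drop to a single bond. The transition state is endo, with the cyclopropyl group as the reference group.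

Where do the structures come from? The saddle point and the minima on both sides were optimised at B3LYP-D3(BJ)/def2-SVP in the gas phase, and every other level you meet today is a single point on those structures. So two questions are open. How high is the barrier at the level of the optimisation? And what does each of the other levels give?

Unless something else is named, an energy here is an electronic energy at B3LYP-D3(BJ)/def2-SVP in the gas phase and a barrier is counted from the separated molecules. The calculation arrives at a barrier that comes to 20.1 kcal/mol in electronic energy above the separated molecules at B3LYP-D3(BJ)/def2-SVP in the gas phase. For the whole step, from the two molecules to the ring product, it has a reaction energy that comes to -30.1 kcal/mol in electronic energy between the separate, relaxed molecules of the two sides at B3LYP-D3(BJ)/def2-SVP in the gas phase.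

Which level comes next? Take the one whose name differs only in its basis set, B3LYP-D3(BJ)/def2-TZVP. Here the step has a barrier that comes to 24.9 kcal/mol in electronic energy above the separated molecules at B3LYP-D3(BJ)/def2-TZVP//B3LYP-D3(BJ)/def2-SVP in the gas phase. Beside it stands a reaction energy that comes to -21.1 kcal/mol in electronic energy between the separate, relaxed molecules of the two sides at B3LYP-D3(BJ)/def2-TZVP//B3LYP-D3(BJ)/def2-SVP in the gas phase. Set against B3LYP-D3(BJ)/def2-SVP, B3LYP-D3(BJ)/def2-TZVP//B3LYP-D3(BJ)/def2-SVP raises the barrier, counted from the separated molecules, by 4.8 kcal/mol; both barriers are in electronic energy in the gas phase.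

Now keep that basis set and change the functional, beginning with PBE0-D3(BJ)/def2-TZVP. You get a barrier that comes to 21.7 kcal/mol in electronic energy above the separated molecules at PBE0-D3(BJ)/def2-TZVP//B3LYP-D3(BJ)/def2-SVP in the gas phase. For the two sides of the step there is a reaction energy that comes to -31.3 kcal/mol in electronic energy between the separate, relaxed molecules of the two sides at PBE0-D3(BJ)/def2-TZVP//B3LYP-D3(BJ)/def2-SVP in the gas phase. Set against B3LYP-D3(BJ)/def2-SVP, PBE0-D3(BJ)/def2-TZVP//B3LYP-D3(BJ)/def2-SVP raises the barrier, counted from the separated molecules, by 1.6 kcal/mol; both barriers are in electronic energy in the gas phase.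

And the other functional with that basis set, M06-2X/def2-TZVP? The saddle point comes out with a barrier that comes to 25.2 kcal/mol in electronic energy above the separated molecules at M06-2X/def2-TZVP//B3LYP-D3(BJ)/def2-SVP in the gas phase. The step as a whole has a reaction energy that comes to -28.7 kcal/mol in electronic energy between the separate, relaxed molecules of the two sides at M06-2X/def2-TZVP//B3LYP-D3(BJ)/def2-SVP in the gas phase. Set against B3LYP-D3(BJ)/def2-SVP, M06-2X/def2-TZVP//B3LYP-D3(BJ)/def2-SVP raises the barrier, counted from the separated molecules, by 5.1 kcal/mol; both barriers are in electronic energy in the gas phase.

One level remains, ωB97X-D/def2-SVP, which has the basis set of the optimisation and a functional of its own. Its answer for the saddle point is a barrier that comes to 22.7 kcal/mol in electronic energy above the separated molecules at ωB97X-D/def2-SVP//B3LYP-D3(BJ)/def2-SVP in the gas phase. For the step you read a reaction energy that comes to -37.8 kcal/mol in electronic energy between the separate, relaxed molecules of the two sides at ωB97X-D/def2-SVP//B3LYP-D3(BJ)/def2-SVP in the gas phase. Set against B3LYP-D3(BJ)/def2-SVP, ωB97X-D/def2-SVP//B3LYP-D3(BJ)/def2-SVP raises the barrier, counted from the separated molecules, by 2.6 kcal/mol; both barriers are in electronic energy in the gas phase.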